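`O=[S:9]1(=O)[CH2:3][C:5](c2ccccc2)=[C:4](c2ncco2)[CH2:2]1>>O=[S:9]=O.c1ccc([C:5](=[CH2:3])[C:4](c2ncco2)=[CH2:2])cc1`

`COC(=O)[C:4]1=[C:5](c2ccccc2)[CH2:3][S:9](=O)(=O)[CH2:2]1>>COC(=O)[C:4]([C:5](c1ccccc1)=[CH2:3])=[CH2:2].O=[S:9]=O`

Each of the two reactions drawn here, read from left to right, is a cheletropic loss of sulfur dioxide from a 3-sulfolene to a diene.

The two reactants differ at one position: C4 carries an oxazol-2-yl group in the oxazol-2-yl member and a methoxycarbonyl group in the methoxycarbonyl member. The oxazol-2-yl group is a five-membered ring of three carbons, one nitrogen and one oxygen, attached through the ring carbon that lies between nitrogen and oxygen. The methoxycarbonyl group is an ester attached through its carbonyl carbon. The rest of the drawing is common to both members. Each reactant is a five-membered ring of S9, C3, C5, C4 and C2, in which S9 bears two doubly bonded oxygens, C3 and C2 are methylene carbons, and C5 and C4 are joined by the ring's double bond. C5 carries a phenyl group. In both reactions two bonds break, C3-S9 and C2-S9. C3-C5 rises to a double bond, C4-C2 rises to a double bond, and C5-C4 drops to a single bond. The changed group sits on C4, an atom of both C4-C2 and C5-C4 and the neighbour of C2, one of the two carbons that lose their bond to S9. C4 itself has no bond to S9. The products are sulfur dioxide, which holds S9 and its two oxygens, and an open-chain diene with C3 and C2 as its methylene ends, the phenyl group on C5 and the changed group on C4.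

The energies at both levels rest on the geometries optimised at B3LYP-D3(BJ)/def2-SVP; the numbers compared are electronic energies in the gas phase; the two barriers have the same kind of zero: the reactant at its lowest located minimum; two barriers that lie 1.0 kcal/mol or less apart count as too close to call.

At B3LYP-D3(BJ)/def2-SVP the calculation gives 21.0 kcal/mol for the oxazol-2-yl member and 19.9 kcal/mol for the methoxycarbonyl member; the gap is 1.1 kcal/mol, and the lower barrier is the methoxycarbonyl member's.

At B3LYP-D3(BJ)/def2-TZVP one finds a barrier of 27.5 kcal/mol for the oxazol-2-yl member and of 25.6 kcal/mol for the methoxycarbonyl member, a gap of 1.9 kcal/mol with the methoxycarbonyl member as the lower.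

Between B3LYP-D3(BJ)/def2-SVP and B3LYP-D3(BJ)/def2-TZVP the two barriers move by +6.5 kcal/mol (the oxazol-2-yl member) and +5.7 kcal/mol (the methoxycarbonyl member); the methoxycarbonyl member's barrier less the oxazol-2-yl member's makes a gap of -1.1 kcal/mol before the change and of -1.9 kcal/mol after, a move of 0.8 kcal/mol.

Across 438 counted pairs of 294 reactions in this class, a single barrier moves by a median of 4.9 kcal/mol, the gap of a pair by a median of 0.5 kcal/mol, signs left aside; eight of ten gaps stay within 1.2 kcal/mol; taken over the 266 pairs whose gap is called at B3LYP-D3(BJ)/def2-SVP: the same order at B3LYP-D3(BJ)/def2-TZVP in 223, the other order in none, too close to call in 43; this pair is one of those counted.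

When a further pair of the class is taken up, the gap at B3LYP-D3(BJ)/def2-TZVP is estimated as the gap at B3LYP-D3(BJ)/def2-SVP, plus or minus 1.2 kcal/mol in eight cases of ten; a barrier by itself moves by 4.9 kcal/mol in the median, at least twice as far as a gap (0.5 kcal/mol); these numbers are on the change of level alone, not on how true either level is.

With 0.8 kcal/mol, the move of this pair's gap lies within the allowance of 1.2 kcal/mol; the methoxycarbonyl member has the lower barrier at B3LYP-D3(BJ)/def2-SVP and at B3LYP-D3(BJ)/def2-TZVP alike: the order holds.

How often such an estimate holds was counted on some computed cases of the class; for further cases it may hold less often.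

With the geometries unchanged, a better level, ωB97M-V/def2-TZVP, gives barriers of 36.4 kcal/mol for the oxazol-2-yl member and 33.3 kcal/mol for the methoxycarbonyl member.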